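`CC[N:1]=[N+:4]=[N-:8].CC(=O)OCC[C:9]#[CH:3]>>CC[n:1]1[n:4][n:8][cH:3][c:9]1CCOC(C)=O`

`CC[N:1]=[N+:4]=[N-:8].CCCC[C:9]#[CH:3]>>CCCC[c:9]1[n:1](CC)[n:4][n:8][cH:3]1`

Taken from left to right as drawn, the one reaction is a 1,3-dipolar cycloaddition of an azide to an alkyne and so is the other.

The acetoxymethyl member and the propyl member start from the same ethyl azide, with the ethyl group on N1, N4 in the middle of the azide and N8 at its end. Each pairs it with a terminal alkyne, where C3 carries the hydrogen and C9 carries a chain. On the left-hand side of the acetoxymethyl member, that chain ends in an acetate ester. On the left-hand side of the propyl member, the alkyne is a plain hydrocarbon, hexyne. The right-hand side of each member is one molecule, built on a five-membered ring of N1, N4, N8, C3 and C9. The right-hand side has two bonds that the left-hand side lacks: N1-C9 and N8-C3 close the ring. No bonded pair of atoms on the left is separated on the right. What is gone is the triple bond between C9 and C3, and those two atoms stand as neighbours in the ring. The changed group is acetoxymethyl in one member and propyl in the other. On both sides of each member it is bonded to a methylene, and that methylene is bonded to C9. The group therefore sits further off, one carbon away from C9, on the alkyne and on the ring alike.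

One definition serves both members: right-hand side less left-hand side, taken between the separate, relaxed molecules of the two sides; what is compared throughout is the electronic reaction energy in the gas phase; at neither level is a structure relaxed again: reactants and products stand as optimised at B3LYP-D3(BJ)/def2-SVP; lower means further towards the negative; at 1.0 kcal/mol or less apart, two reaction energies are too close to call.

At M06-2X/def2-TZVP, -73.5 kcal/mol is computed as the reaction energy of the acetoxymethyl member, -71.5 kcal/mol as that of the propyl member: a difference of 2.0 kcal/mol, and the acetoxymethyl member lies lower.

At ωB97M-V/def2-TZVP the reaction energy of the acetoxymethyl member is -76.9 kcal/mol and that of the propyl member -75.0 kcal/mol; the acetoxymethyl member's reaction energy is the lower of the two, by 1.9 kcal/mol.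

The difference, the propyl member's reaction energy less the acetoxymethyl member's, is what a formal exchange would cost or give: the propyl member's reaction forwards together with the acetoxymethyl member's backwards.

On going from M06-2X/def2-TZVP to ωB97M-V/def2-TZVP the reaction energy of the acetoxymethyl member shifts by -3.4 kcal/mol, the one of the propyl member by -3.5 kcal/mol; with its sign, the difference is +2.0 kcal/mol before and +1.9 kcal/mol after the change, 0.1 kcal/mol apart.

For this class the count runs over 420 pairs, which draw on 327 reactions: one reaction energy shifts by 3.4 kcal/mol and a pair's difference by 0.2 kcal/mol (median sizes); in eight pairs out of ten the difference changes by 0.4 kcal/mol at most; 291 pairs can be ranked at M06-2X/def2-TZVP, and at ωB97M-V/def2-TZVP the ranking is unchanged in 268, reversed in none and lost, as too close, in 23; that count includes this pair.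

Looking ahead to the next pair of this class, estimate the difference at ωB97M-V/def2-TZVP by the one at M06-2X/def2-TZVP; eight times out of ten the two lie within 0.4 kcal/mol; in 268 of the 291 ranked pairs the lower member stays the same; one reaction energy alone shifts by 3.4 kcal/mol in the median, at least double the 0.2 kcal/mol of a difference; whether either level is right in itself, these counts do not say.

Carried over unchanged, this pair's difference would be off by 0.1 kcal/mol, within the 0.4 kcal/mol allowed; the ranking is the same both times: the acetoxymethyl member lies lower at M06-2X/def2-TZVP and at ωB97M-V/def2-TZVP.

How often such an estimate holds was counted on some computed cases of the class; for further cases it may hold less often.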